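Good morning, everyone; open your notes at this reaction: `C1CC1[N+:9](=[CH2:8])[O-:5].O=C1OC[CH:1]=[CH:6]1>>O=C1OC[C@@H:1]2[O:5][N:9](C3CC3)[CH2:8][C@H:6]12`. Start with what sits on the reacting atoms, and leave everything else aside for now.

Look at the left-hand molecule. N9 carries a cyclopropyl group and a formal positive charge, O5 is bonded to N9 and carries a formal negative charge, and C8 is a methylene end double-bonded to N9. That chain of three atoms, O5, N9 and C8, is a nitrone, and its two ends, O5 and C8, take up the new bonds.

What about the other molecule? It is a lactone. Count its ring atoms with me: the carbonyl carbon, the ring oxygen, the ring methylene, C1 and C6, a ring of five atoms with one carbon-carbon double bond. Which groups flank that double bond? C6 stands next to the carbonyl carbon of the ester group, C1 stands next to the ring methylene, and each of the two carries one hydrogen.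

Now read the right-hand side. Which end has joined which? C8 is bonded to C6, on the carbonyl side, and O5 is bonded to C1, on the methylene side. C1 now bears O5, C6, the ring methylene and a hydrogen; C6 bears C8, C1, the carbonyl carbon and a hydrogen. So a new ring of five atoms, O5, N9, C8, C6 and C1, shares C1 and C6 with the lactone.

And the formal charges? The product as drawn has none: N9 has three single bonds, to O5, C8 and the cyclopropyl group, and O5 has two, to N9 and C1.

How many new bonds does all this take? Two, and both belong to this one step. What does that step look like at its saddle point? The reacting atoms form a ring of five atoms there, and the transition state is endo.

Each number in a solvent rests on single points at the gas-phase geometries, in electronic energy at B3LYP-D3(BJ)/def2-SVP, and is set against the gas phase; the barrier is counted from the complex of the two partners; up to 0.5 kcal/mol counts as about the same. For this endo step the calculation gives a barrier of 13.2 kcal/mol in the gas phase. In acetonitrile the conductor-like model lowers the barrier by 0.1 kcal/mol and SMD lowers it by 0.3 kcal/mol: both count as about the same as in the gas phase. In toluene the conductor-like model lowers the barrier by 0.1 kcal/mol and SMD leaves it unchanged to the tenth of a kcal/mol: both count as about the same as in the gas phase. In the conductor-like model the barrier comes out about the same in acetonitrile and in toluene: 0.0 kcal/mol apart. By charge is meant the IAO charge. The labelled atoms are C1 and C6 of the lactone's double bond and O5, N9 and C8 of the nitrone; at them C8-C6 and O5-C1 form, and C8-N9 and C6-C1 each drop to a single bond. Signs aside, the labelled atoms bear 0.30 e less charge at the transition state than at the reactant end of the path. Take 100 steps computed alike whose labelled atoms bear over 0.10 e less charge, signs aside, at the transition state: acetonitrile in the conductor-like model lowers the barrier in 31 of them, leaves it about the same in 36 and raises it in 33; this step is among the 36 with about the same barrier; in SMD acetonitrile leaves this step's barrier about the same.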